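The question: what barrier does the step `C=[C:4](/[C:1](C)=[CH:8]\C)[NH2:2]>>C=[C:4]1[C-:1](C)[C@H:8](C)[NH2+:2]1` have, and what does its class allow for a next step? A class here gathers steps in which the same bonds change; in this step a carbon-nitrogen bond forms and a carbon-carbon double bond becomes a single bond; its fellow members are steps that start from one molecule, from a public data set, recomputed here. In the steps of one class the same bonds change and the same ones share an atom; the members have at most 10 non-hydrogen atoms.

The bond to be made is N2-C8, and no bond is drawn as breaking outright: C1-C8 drops to a single bond. The reactant is one neutral open-chain amino diene with no formal charge on any atom. Its backbone is a chain of five carbons carrying two double bonds that are separated by the single bond between C4 and C1. C4 bears the primary amino group N2 and a terminal methylene. C1 bears a methyl group and is double-bonded to C8, which bears one hydrogen and a second methyl group. N2, C4, C1 and C8 make a row of four atoms with N2 and C8 at its ends.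

The new N2-C8 bond closes that row into a four-membered ring. In the product N2 bears two hydrogens and a formal positive charge, C1 bears its methyl group and a formal negative charge, and C8 is a stereocentre. The two charged atoms stand across the ring from each other.

Geometries from B3LYP-D3(BJ)/def2-SVP; on them electronic energies in the gas phase, barriers from the minimum at the reactant end of the path. 67.8 kcal/mol at B3LYP-D3(BJ)/def2-SVP, 69.0 kcal/mol at ωB97M-V/def2-TZVP: this step's barrier moves by +1.2 kcal/mol between the two. That move has a median of -0.5 kcal/mol in its class (96 steps computed alike) and runs from -3.4 kcal/mol to +2.8 kcal/mol in eight of ten: this step lies inside that span. In the median the class hardly moves, by -0.5 kcal/mol: what matters is the allowance; take the barrier at B3LYP-D3(BJ)/def2-SVP of a next step computed alike and add the median of its class; the barrier at ωB97M-V/def2-TZVP should lie within 3.3 kcal/mol of that: in the class itself that held for eight of ten or more of the steps. This step's own two misses: 1.2 kcal/mol with nothing added, 1.7 kcal/mol with the median added (67.3 kcal/mol against 69.0 kcal/mol); the second is within the allowance; on this step the median added makes the miss larger, not smaller. The 96 steps counted include this step.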